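`CC(=O)[CH:6]=[N+:4]=[N-:7].O=S(=O)(c1ccc(Cl)cc1)[C:3]#[N:9]`

What happens to the ring-closing step between a diazo compound and a sulfonyl cyanide when the acetyl group on C6 is exchanged for a methyl group?

Let us start with the ring of five atoms in which the bonds change: C6, N4 and N7 from one molecule, C3 and N9 from the other, as you can trace them in the acetyl reaction as drawn, `CC(=O)[CH:6]=[N+:4]=[N-:7].O=S(=O)(c1ccc(Cl)cc1)[C:3]#[N:9]>>CC(=O)[C@@H:6]1[N:4]=[N:7][N:9]=[C:3]1S(=O)(=O)c1ccc(Cl)cc1`. The methyl reaction reads `C[CH:6]=[N+:4]=[N-:7].O=S(=O)(c1ccc(Cl)cc1)[C:3]#[N:9]>>C[C@@H:6]1[N:4]=[N:7][N:9]=[C:3]1S(=O)(=O)c1ccc(Cl)cc1`. Walk round the ring. C6 is the carbon of the diazo unit and N7 is its terminal nitrogen, with N4 between them. C3 and N9 are the two ends of the cyano group, and C3 also carries the sulfonyl group with its chlorinated benzene ring. Two new bonds close the ring: C6-C3 and N7-N9. C6-N4 drops to a single bond, and C3-N9 drops from a triple to a double bond.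

One thing differs between the two reactions, the group on C6, and C6 is an atom that gains a bond. The cyano partner is identical in both. That leaves several open questions. How high is each barrier? How long are the new bonds at each transition state? What charge sits on the reacting atoms? Where does the step end?

For the energies, take this convention: unless something else is named, an energy here is an electronic energy at ωB97M-V/def2-TZVP on geometries from B3LYP-D3(BJ)/def2-SVP in the gas phase, and a barrier is counted from the separated molecules. On the barrier, from the acetyl member to the methyl member the barrier in electronic energy above the separated molecules at ωB97M-V/def2-TZVP//B3LYP-D3(BJ)/def2-SVP in the gas phase goes down by 9.9 kcal/mol, from 13.3 kcal/mol to 3.4 kcal/mol.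

Now we look inside the two transition states; the charges are IAO charges and the bond orders are of Wiberg's kind, in the IAO basis, at B3LYP-D3(BJ)/def2-SVP. The changed group stands on C6. How long is C6-C3, the new bond at that very atom? C6-C3 at the transition state of the methyl member, 2.03 Å, is longer than that bond at the transition state of the acetyl member, 1.92 Å. Now the other end of the ring, where N7 meets N9: what is the distance there? N7-N9 at the transition state of the methyl member, 2.56 Å, is longer than that bond at the transition state of the acetyl member, 2.41 Å. Within each member, which of the two new bonds has come further? C6-C3 is further along than N7-N9 at the transition state of the acetyl member, and at the transition state of the methyl member, N7-N9 is less advanced than C6-C3. And where do the two saddle points stand on the path? The transition state is early in both members.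

Where does each reaction end, once the ring is closed? The reaction energy in electronic energy between the separate, relaxed molecules of the two sides at ωB97M-V/def2-TZVP//B3LYP-D3(BJ)/def2-SVP in the gas phase for the methyl member, -27.6 kcal/mol, is lower than that for the acetyl member, -13.0 kcal/mol. Beside the first pair of barriers you can place a second, from the level of the geometries: the barrier in electronic energy above the separated molecules at B3LYP-D3(BJ)/def2-SVP in the gas phase for the methyl member, -3.4 kcal/mol, is lower than that for the acetyl member, 5.7 kcal/mol.

Now come the charges on the ring atoms at the transition state. The two members are about the same in the charge on C3 and the charge on N9, all at the transition state. C6, the atom bearing the changed group, is the next to read. The charge on C6 at the transition state of the acetyl member, -0.17 e, is more negative than that at the transition state of the methyl member, -0.13 e. Then comes N7, at the other end of the diazo unit. The charge on N7 at the transition state of the methyl member, -0.01 e, is more negative than that at the transition state of the acetyl member, 0.05 e. Does the charge on N7 at the transition state go along with the barrier here? In this pair the lower barrier in electronic energy above the separated molecules at ωB97M-V/def2-TZVP//B3LYP-D3(BJ)/def2-SVP in the gas phase goes with the more negative charge on N7 at the transition state.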